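Look at the step as drawn, and keep your eye on the labels: `C[C@@:3]1(c2cccc([N+](=O)[O-])c2)[CH:6]=[CH:4][CH2:7][S:9]1(=O)=O>>C/[C:3](c1cccc([N+](=O)[O-])c1)=[CH:6]/[CH:4]=[CH2:7].O=[S:9]=O`. What sits on the reacting atoms? Start with C3: it carries a methyl group and a phenyl ring with a nitro group at the meta position, and its other two bonds go to S9 and to C6, so C3 bears no hydrogen at all. Next door, C6 and C4 each carry one hydrogen and share the double bond of the ring. C7 is a methylene carbon, with two hydrogens, bonded to C4 and to S9. And S9? It carries two oxygens, each drawn with a double bond, and it stands between C3 and C7. The reactant is a ring of five atoms, four carbons and one sulfur. Notice that the two carbons bonded to sulfur differ as drawn: C3 bears the methyl group and the aryl ring, C7 bears hydrogens alone.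

As drawn, from left to right, this step is a cheletropic loss of sulfur dioxide from a 3-sulfolene to a diene.

What does that ask of the bonds? Read across the arrow. On the right you find two molecules, the diene `[CH2:7]=[CH:4]/[CH:6]=[C:3](/C)c1cccc([N+](=O)[O-])c1` and sulfur dioxide, `O=[S:9]=O`. Sulfur has left the carbon chain with both of its oxygens, so two bonds break: C3-S9 and C7-S9. The four carbons stay joined in the same order, C3, C6, C4, C7. What changes among them is where the double bonds stand. C3-C6 rises to a double bond. C4-C7 rises to a double bond. C6-C4 drops to a single bond. In the diene, C3 keeps its methyl group and its aryl ring, now on a double bond, and C7 is a methylene end. C6 and C4 keep their single hydrogens. S9 keeps its two oxygens and ends with no bond to carbon.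

A path was followed from the saddle point down to both ends. So what is left to ask? How far have the two breaking bonds come at that saddle point, and where does this step stand among its like?

A bond's progress is the share made of its change in Wiberg bond order from end to end of the path; the energies, electronic, in the gas phase, at B3LYP-D3(BJ)/def2-SVP, count from the minimum at the reactant end of the path. The barrier comes to 18.5 kcal/mol, the reaction energy to -0.5 kcal/mol. The saddle point in numbers: C3-S9 2.48 Å (bond order 0.25) and C7-S9 2.26 Å (bond order 0.37). 58%: so far, on the mean, the two breaking bonds have come at the saddle point; over 408 steps of the class, computed alike, the median is 54%, and the middle eight tenths run from 50% to 58%: this step lies at the upper edge of that span, within a point of its end. These steps split at their median reaction energy, +1.1 kcal/mol: the half with the lower reaction energies has its saddle points at a median of 54%, the other half at 55%: within a point of each other: in this class the two halves do not part; this step is of the half with the lower reaction energies. Its class beside two others computed alike, in the order of their median reaction energies; each gives that median and the median of how far the bonds have come at the saddle points: a 1,3-dipolar cycloaddition of a sulfine (a thiocarbonyl oxide) to an alkyne, 405 steps: -57.5 kcal/mol, 30%; a 1,3-dipolar cycloaddition of a diazo compound to an alkene, 657 steps: -23.3 kcal/mol, 34%; this step's class, 408 steps: +1.1 kcal/mol, 54%. A next step of this step's class has 4 points to allow for around the class's median: eight of ten or more of its steps keep within that. With the geometries unchanged, a better level, ωB97M-V/def2-TZVP, gives this step a barrier of 32.4 kcal/mol and a reaction energy of +10.7 kcal/mol. In electronic energy the step is therefore uphill, not downhill. At ωB97M-V/def2-TZVP the median reaction energy for this step's class would be about +14 kcal/mol in place of +1.1 kcal/mol. At ωB97M-V/def2-TZVP the median reaction energy for the 1,3-dipolar cycloaddition of a sulfine to an alkyne would be about -50 kcal/mol in place of -57.5 kcal/mol. At ωB97M-V/def2-TZVP the median reaction energy for the 1,3-dipolar cycloaddition of a diazo compound to an alkene would be about -31 kcal/mol in place of -23.3 kcal/mol.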